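Let us put one step on the board, and keep your eyes on the ring: `CC(C)c1cc[c:6](-[c:8]2[n:5][o:4][c:2](=O)[o:7]2)cn1>>CC(C)c1cc[c:6]([N:5]=[C:8]=[O:7])cn1.O=[C:2]=[O:4]`.

On seeing these structures the forecaster reasoned that the weakest link in the ring was the nitrogen-oxygen bond N5-O4. It expected that bond to lead the motion.

Before we follow that thought, read the drawing with me. What does the ring hold? Five atoms, in the order C8, N5, O4, C2, O7, and back to C8. C8 carries the pyridine ring through C6, and C2 carries a carbonyl oxygen outside the ring. What has to change? C6-N5 forms. C6-C8 breaks, N5-O4 breaks, and C2-O7 breaks. C2 leaves with O4 and its carbonyl oxygen, and those three atoms make the carbon dioxide on the right. C8, N5 and O7 remain as the isocyanate group, now attached to C6 through N5. The isopropyl group stands on both sides of the arrow. As drawn, from left to right, this step is a loss of carbon dioxide from a dioxazolone to an isocyanate (the Lossen type).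

Now back to the forecaster. What would the ring look like at the top of the climb? The forecaster expected N5-O4 at the saddle point to be past its equilibrium value and not yet broken. And the loss of carbon dioxide? The forecaster reasoned that this loss would trail the cleavage of N5-O4. C2-O7 should then be only slightly lengthened at the saddle point. The full separation would come afterwards.

What about the pyridyl group? The forecaster thought that it could bridge C8 and N5 in a three-centre arrangement. It argued that this migration had to stay synchronized with a cleavage that should itself be costly. It expected the price of breaking a nitrogen-oxygen bond inside a ring while shifting an aryl group to set the height of the barrier. The forecaster judged that the saddle point would lie between reactant and product. It pictured some changes advanced and others barely begun. It concluded that the transition state would be central.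

Now you can open the calculation. How high is the climb? Unless something else is named, an energy here is an electronic energy at ωB97M-V/def2-TZVP on geometries from B3LYP-D3(BJ)/def2-SVP in the gas phase, and a barrier is counted from the reactant at its lowest located minimum. For this step the calculation gives a barrier in electronic energy above the reactant at its lowest located minimum at ωB97M-V/def2-TZVP//B3LYP-D3(BJ)/def2-SVP in the gas phase that comes to 45.3 kcal/mol. The blind forecast of 32.0 kcal/mol for the barrier in electronic energy above the reactant at its lowest located minimum at ωB97M-V/def2-TZVP//B3LYP-D3(BJ)/def2-SVP in the gas phase was 13.3 kcal/mol too low. And the two ends of the step? This step comes with a reaction energy of -37.8 kcal/mol in electronic energy between the separate, relaxed molecules of the two sides at ωB97M-V/def2-TZVP//B3LYP-D3(BJ)/def2-SVP in the gas phase.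

What kind of point sits at the top? It is a saddle point with a single imaginary frequency of 415i cm-1. Which bonds move in that mode? Of the stretching of the four forming and breaking bonds in the imaginary mode, N5-O4 makes up 43%. Of the stretching of the four forming and breaking bonds in the imaginary mode, C2-O7 makes up 36%. For the migrating carbon, of the stretching of the four forming and breaking bonds in the imaginary mode, C6-N5 makes up 20%.

Turn to the geometry, one bond at a time, and begin with the link the ring opened our discussion on. The computed structures have N5-O4 measuring 1.41 Å at the reactant end of the path and N5-O4 measuring 1.93 Å at the transition state. The forecast of 1.85 Å for N5-O4 was 0.08 Å too short, which counts as a hit.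

What of the other ring bond? Here you read C2-O7 measuring 1.38 Å at the reactant end of the path and C2-O7 measuring 2.13 Å at the transition state. The forecast of 1.55 Å for C2-O7 was 0.58 Å too short.

Follow the migrating carbon next. Toward C8 the optimised structures have C6-C8 measuring 1.46 Å at the reactant end of the path and C6-C8 measuring 1.52 Å at the transition state. Toward N5 you find C6-N5 measuring 2.14 Å and C6-N5 measuring 1.39 Å at the product end of the path.

Now, where does the charge sit, and how far has each bond come? The charges are IAO charges and the bond orders are of Wiberg's kind, in the IAO basis, at B3LYP-D3(BJ)/def2-SVP. On O7 you find a charge of -0.30 e on O7 at the reactant end of the path and a charge of -0.47 e on O7 at the transition state. On O4 you find a charge of -0.21 e on O4 at the reactant end of the path and a charge of -0.30 e on O4 at the transition state.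

Look at the bonds of the ring. The bond order of C2-O7 at the transition state, 0.20, is smaller than that of N5-O4, 0.35. At the migrating carbon, the bond order of C6-C8 at the transition state, 0.85, is larger than that of N5-O4, 0.35. The bond that forms has a bond order of 0.17 for C6-N5 at the transition state. Put these on a common scale, and what do you get? Around the migrating carbon, C6-N5 stands at 15% of its change in bond order, and C6-C8 stands at 20% of its change in bond order. Within the ring, N5-O4 stands at 65% of its change in bond order, and C2-O7 stands at 80% of its change in bond order. The guess that the loss of carbon dioxide would trail the cleavage of N5-O4 does not hold: C2-O7 is further along. The migration, which the forecaster expected to stay synchronized with the cleavage of N5-O4, lags behind it. On average the four forming and breaking bonds stand at 45% of their change in bond order. The blind forecast that the transition state would be central holds: the transition state is central.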